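The bonds to be made and broken are read off `CC(C)(C)[N+:7]([B-:5](F)(F)[CH2:2][CH:6]=[CH2:9])=[CH2:8]>>CC(C)(C)[N:7]([B:5](F)F)[CH2:8][CH2:9][CH:6]=[CH2:2]`: C9-C8 forms and C2-B5 breaks. The reactant `CC(C)(C)[N+:7]([B-:5](F)(F)[CH2:2][CH:6]=[CH2:9])=[CH2:8]` is drawn with a minus sign on B5 and a plus sign on N7. B5 holds two fluorine atoms, N7 and the allyl group through C2, while N7 also holds the tert-butyl group and a double bond to the methylene end C8. The allyl group runs from C2 through C6 to the terminal carbon C9, and its drawn double bond lies between C6 and C9. In the product `[CH2:2]=[CH:6][CH2:9][CH2:8][N:7]([B:5](F)F)C(C)(C)C` boron and nitrogen are both neutral as drawn, they remain joined, and the allyl group hangs on C8 through C9. Other changes belong to this drawing: C9-C6 drops to a single bond, C6-C2 rises to a double bond, and N7-C8 drops to a single bond. The allyl group is thereby turned end for end: it leaves boron at C2 and arrives at carbon at C9.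

At the transition state the reacting atoms form a ring of six atoms, C2, B5, N7, C8, C9 and C6. This ring can take two shapes, and each gives a path its name, with the same reactant, the same product and the same bonds on both. In the allyl shift over the boat the six atoms lie roughly as in the boat form of cyclohexane; in the allyl shift over the chair they lie roughly as in its chair form. Each bond's progress is given as a share of its change in bond order, and by bond order is meant the Wiberg bond order in the IAO basis, at B3LYP-D3(BJ)/def2-SVP. How far have C9-C8 and C2-B5 come at each saddle point? How high is each barrier from the common reactant? And do the two saddle points part at the forming bond, at the breaking bond, or at both?

The boat path comes first. C9-C8 stands at 44% of its change in bond order at the transition state of the allyl shift over the boat path, and C2-B5 stands at 44% of its change in bond order. Set side by side, at the transition state of the allyl shift over the boat path, C2-B5 and C9-C8 are about equally far along, with a synchronicity of 1.00 at the transition state of the allyl shift over the boat path. The chair path has the same two bonds to carry through. C9-C8 stands at 44% of its change in bond order at the transition state of the allyl shift over the chair path, and C2-B5 stands at 32% of its change in bond order. Its saddle point shows a synchronicity of 0.84 at the transition state of the allyl shift over the chair path.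

Now the heights of the two saddle points. Unless something else is named, barriers are counted from the reactant at its lowest located minimum and given in electronic energy, in the gas phase, at ωB97M-V/def2-TZVP//B3LYP-D3(BJ)/def2-SVP. From the allyl shift over the chair path to the allyl shift over the boat path the barrier in electronic energy above the reactant at its lowest located minimum at ωB97M-V/def2-TZVP//B3LYP-D3(BJ)/def2-SVP in the gas phase goes up by 7.0 kcal/mol, from 11.6 kcal/mol to 18.6 kcal/mol. The allyl shift over the chair path is favoured over the allyl shift over the boat path, of the paths computed. The same two saddle points also have a second pair of barriers: the barrier in electronic energy above the reactant at its lowest located minimum at B3LYP-D3(BJ)/def2-SVP in the gas phase on the allyl shift over the chair path, 8.3 kcal/mol, is lower than that on the allyl shift over the boat path, 13.9 kcal/mol. Both paths end at `C=CCCN(B(F)F)C(C)(C)C`, and the reaction energy in electronic energy between the reactant and the product, each at its lowest located minimum at ωB97M-V/def2-TZVP//B3LYP-D3(BJ)/def2-SVP in the gas phase on the allyl shift over the chair path, -22.4 kcal/mol, and that on the allyl shift over the boat path, -22.4 kcal/mol, are about the same.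

Where do the two transition states part? The mean share of their change in bond order that the two forming and breaking bonds have made at the transition state of the allyl shift over the chair path, 38%, is smaller than that at the transition state of the allyl shift over the boat path, 44%. On position along the path, the transition state of the allyl shift over the chair path is early, and the transition state of the allyl shift over the boat path is central. Between the two bonds of each saddle point, the synchronicity at the transition state of the allyl shift over the boat path, 1.00, is larger than that at the transition state of the allyl shift over the chair path, 0.84. The forming bond comes next: the share of its change in bond order that C9-C8 has made at the transition state of the allyl shift over the chair path, 44%, and that at the transition state of the allyl shift over the boat path, 44%, are about the same. The breaking bond comes next: the share of its change in bond order that C2-B5 has made at the transition state of the allyl shift over the chair path, 32%, is smaller than that at the transition state of the allyl shift over the boat path, 44%. Does the share of its change in bond order that C2-B5 has made go along with the barrier in this pair? In this pair the lower barrier in electronic energy above the reactant at its lowest located minimum at ωB97M-V/def2-TZVP//B3LYP-D3(BJ)/def2-SVP in the gas phase goes with the smaller share of its change in bond order that C2-B5 has made at the transition state.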